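`CC(=O)[N-:8][N+:1](C)=[CH2:4].CC(=O)N[CH:6]=[CH2:2]>>CC(=O)N[C@H:6]1[CH2:4][N:1](C)[N:8](C(C)=O)[CH2:2]1`

`CC(=O)[N-:8][N+:1](C)=[CH2:4].C1CC1[CH:6]=[CH2:2]>>CC(=O)[N:8]1[N:1](C)[CH2:4][C@@H:6](C2CC2)[CH2:2]1`

One class holds both reactions shown: taken from left to right as drawn, either one is a 1,3-dipolar cycloaddition of an azomethine imine to an alkene.

The single change between the two reactions is the group on C6: the acetamido member carries an acetamido group there, the cyclopropyl member a cyclopropyl group. Two separate molecules stand on the left-hand side of each reaction. One is the same azomethine imine in both members: N1, with a positive formal charge, is double-bonded to the methylene carbon C4 and single-bonded to N8, which has a negative formal charge and bears an acetyl group. The other is an alkene with the double bond C6-C2, in which C2 is the terminal methylene carbon. One neutral molecule stands on the right-hand side of each reaction: a five-membered ring with two adjacent nitrogen atoms. Its ring runs from N1 through C4, C6, C2 and N8 back to N1. In both members, C4-C6 forms and N8-C2 forms. C4-N1 drops to a single bond, C6-C2 drops to a single bond, and the formal charges on N1 and N8 are gone. The changed group sits directly on C6, an atom whose bonds change, on both sides of each reaction. The acetamido group is attached by its nitrogen atom, the cyclopropyl group by a carbon of its ring.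

One definition serves both members: right-hand side less left-hand side, taken between the separate, relaxed molecules of the two sides; two reaction energies within 1.0 kcal/mol of each other are too close to call; otherwise the more negative one is named as the lower; the structures of reactants and products were optimised once, in the gas phase, and both media use them; neither the kind of energy nor the level changes: each number is an electronic reaction energy at B3LYP-D3(BJ)/def2-SVP.

In the gas phase the reaction energy of the acetamido member is -42.9 kcal/mol and that of the cyclopropyl member -46.3 kcal/mol: the cyclopropyl member is lower in reaction energy by 3.4 kcal/mol.

The acetamido member has a reaction energy of -41.3 kcal/mol in a conductor-like polarizable continuum model of toluene, the cyclopropyl member one of -44.8 kcal/mol: a difference of 3.5 kcal/mol, and the cyclopropyl member lies lower.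

Run the cyclopropyl member's reaction forwards and the acetamido member's backwards, on paper: the energy of that exchange is the cyclopropyl member's reaction energy less the acetamido member's.

Between the gas phase and the conductor-like model of toluene the shifts in reaction energy are +1.6 kcal/mol for the acetamido member, +1.5 kcal/mol for the cyclopropyl member; the difference was -3.4 kcal/mol and becomes -3.5 kcal/mol: a change of 0.1 kcal/mol.

The count for this class covers 288 pairs built from 303 reactions: 0.4 kcal/mol is the median size of a difference's change, 2.9 kcal/mol that of a reaction energy's shift; in eight pairs out of ten the change is 0.8 kcal/mol or less; of 200 pairs with a lower member in the gas phase, that member is still the lower in the conductor-like model of toluene in 184, the other one in none, and the call is too close in 16; this pair is one of the pairs counted for the class.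

On a further pair from this class, take the difference as it stands in the gas phase and use that value in the conductor-like model of toluene: eight pairs out of ten stay within 0.8 kcal/mol; of the 200 ranked pairs the ranking survives in 184; for a single reaction energy the median shift is 2.9 kcal/mol: at least twice a difference's 0.4 kcal/mol; the counts compare one setting with the other and give no verdict on the continuum model.

The rule, applied to this pair, misses by 0.1 kcal/mol, within the 0.8 kcal/mol allowed; the cyclopropyl member stays the lower member, in the gas phase and in the conductor-like model of toluene.

How often such an estimate holds was counted on some computed cases of the class; for further cases it may hold less often.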